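The forecaster thought of the charges first on seeing this reaction: `[O-:6][C@@](OCC(F)(F)F)([NH2+:2]CCC)[C@@H]1OC(C)(O[C@H]1C(Nc1cccc(c1)/C=C/c1nc(C(C)C)cs1)=O)C.c1c[nH:7][c:5](cc1)=[O:9]>>CC1(C)O[C@H]([C@@H](O1)C(Nc1cccc(c1)/C=C/c1nc(cs1)C(C)C)=O)[C@@]([OH:6])([NH:2]CCC)OCC(F)(F)F.c1cc[c:5]([n:7]c1)[OH:9]`. The change drawn is a proton relay via 2-pyridone that turns a zwitterionic tetrahedral adduct into the neutral one. In the substrate, N2 carries a propyl group, two hydrogens and a formal positive charge, and O6 carries a formal negative charge. N2 and O6 are attached to one carbon, which also bears a trifluoroethoxy group and a five-membered ring with two oxygens. The ring carbon between those two oxygens has two methyl groups. The same ring carries an amide whose nitrogen is attached to a benzene ring, and the benzene ring bears an alkene that ends in a thiazole with an isopropyl group. In the pyridone, N7 bears H7 and C5 is doubly bonded to O9. Two bonds form, O6-H7 and H2-O9, and two break, N2-H2 and N7-H7, while O9-C5 drops to a single bond.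

The forecaster judged that a naked alkoxide beside an ammonium centre would be very unfavourable in the gas phase. It thought that the trifluoroethoxy group and the nearby acetal oxygens should moderate the basicity of O6 only a little. It reasoned that neutralising this charge should release a great deal of energy. The forecaster concluded that the step should be strongly downhill with an early transition state. It expected strong asynchrony. The forecaster reasoned that the very basic O6 should pull H7 off N7 first. That transfer should build up pyridonate character on O9, and that character should make O9 strongly basic. O9 would then strip H2 from N2. The forecaster pictured the highest point at a stage where H7 had largely moved and H2 was only partly transferred. Since the step should be so exothermic, H2 should remain closer to N2 than to O9 at the saddle point. The forecaster expected N2-H2 to be stretched moderately and H2-O9 to remain long. The barrier was thought to be a mere ridge on a steep slope.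

The neural network potential OrbMol v2 provided energies and geometries. Numbers mean gas-phase electronic energy, counted from the path's first minimum; at the start of the path the molecules form a single complex. For the step as drawn, the calculation returns a 6.7 kcal/mol barrier. The blind forecast of 3.0 kcal/mol for the barrier lay 3.7 kcal/mol too low. The start is one located arrangement of the partners, in one conformer, which need not be the lowest.

What do the bonds to H7 look like at the saddle point? The reactant shows N7-H7 measuring 1.04 Å at the start of the path, and the saddle point shows N7-H7 at 1.16 Å at the saddle. The product has an O6-H7 length of 1.00 Å at the path's product end, and the saddle point has O6-H7 of length 1.34 Å at the transition state. Wiberg bond orders were computed with GFN2-xTB. For the bonds to H7, the computed structure shows a bond order of 0.29 for O6-H7 at the saddle point and a bond order of 0.59 for N7-H7. For the bonds to H2, it has a bond order of 0.51 for H2-O9 and a bond order of 0.36 for N2-H2. The guess that H7 would move first and be largely transferred at the saddle point did not hold: H7 is still mostly on N7, and H2 is further along. In the pyridone part, the same structure has a bond order of 1.30 for O9-C5.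

And the lengths of the bonds to H2? The computed reactant has N2-H2 measuring 1.05 Å at the reactant end, and the computed saddle point has N2-H2 at 1.35 Å at the transition state. The forecast of 1.17 Å for N2-H2 was 0.18 Å too short. On the oxygen side, the product has H2-O9 of length 1.00 Å at the path's end, and the saddle point has H2-O9 of length 1.16 Å in the transition state. The forecast of 1.38 Å for H2-O9 proved 0.22 Å too long. The potential approximates ωB97M-V with def2-TZVPD. The energy of the saddle point was lowered by three tenths of a kcal/mol, to agree with DFT on related steps. Zero-point energy is missing from the electronic energies, and a hydrogen moves in this step.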